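`C[N:4]=[N+:6]=[N-:1].c1cc([C:5]#[CH:9])ccn1>>C[n:4]1[n:6][n:1][c:5](-c2ccncc2)[cH:9]1`

`C[N:4]=[N+:6]=[N-:1].c1coc([C:5]#[CH:9])n1>>C[n:4]1[n:6][n:1][c:5](-c2ncco2)[cH:9]1`

The two reactions shown share their class: either one, taken from left to right as drawn, is a 1,3-dipolar cycloaddition of an azide to an alkyne.

The one change between the two: the 4-pyridyl member carries a 4-pyridyl ring on C5, the oxazol-2-yl member an oxazol-2-yl ring there. Left-hand side of each: methyl azide, with its methyl on N4 and the chain running N4, N6, N1, plus a terminal alkyne, C5 triply bonded to C9, the hydrogen on C9. Right-hand side of each: one molecule, a five-membered triazole ring closed through N4, N6, N1, C5 and C9. New on the right, in both members: N4-C9 and N1-C5. No pair of bonded atoms comes apart. The triple bond between C9 and C5 is gone, and that pair is now joined by a ring bond. The azide chain's double bonds N4-N6 and N6-N1 are gone as well, and those pairs are ring bonds now. On both sides the changed group sits directly on C5, an atom whose bonds change. It is attached through a carbon of its own ring: in the 4-pyridyl member the carbon opposite the ring nitrogen of a six-membered ring, in the oxazol-2-yl member the carbon between the ring oxygen and ring nitrogen of a five-membered ring.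

Neither the kind of energy nor the medium changes: each number is an electronic reaction energy in the gas phase; a reaction energy is, for both members, the difference between the separate, relaxed molecules of the two sides, left-hand side subtracted from right-hand side; the four numbers rest on the structures optimised at B3LYP-D3(BJ)/def2-SVP; reaction energies are ranked with their signs, the more negative being the lower, and not ranked at 1.0 kcal/mol or less apart.

The 4-pyridyl member has a reaction energy of -76.8 kcal/mol at B3LYP-D3(BJ)/def2-SVP, the oxazol-2-yl member one of -78.3 kcal/mol; the two differ by 1.5 kcal/mol, with the oxazol-2-yl member the lower.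

At ωB97M-V/def2-TZVP, -77.0 kcal/mol is computed as the reaction energy of the 4-pyridyl member, -79.3 kcal/mol as that of the oxazol-2-yl member, so that the oxazol-2-yl member lies 2.3 kcal/mol lower.

Run the oxazol-2-yl member's reaction forwards and the 4-pyridyl member's backwards, on paper: the energy of that exchange is the oxazol-2-yl member's reaction energy less the 4-pyridyl member's.

The 4-pyridyl member's reaction energy shifts by -0.2 kcal/mol between B3LYP-D3(BJ)/def2-SVP and ωB97M-V/def2-TZVP; the oxazol-2-yl member's shifts by -1.0 kcal/mol; the difference between the two changes by 0.8 kcal/mol, from -1.5 kcal/mol to -2.3 kcal/mol.

In this class, where 420 pairs of 327 reactions are counted, 0.4 kcal/mol is the median size of a difference's change, 0.6 kcal/mol that of a reaction energy's shift; in eight pairs out of ten the change is 0.8 kcal/mol or less; for the 264 pairs that can be ranked at B3LYP-D3(BJ)/def2-SVP, the ranking at ωB97M-V/def2-TZVP is the same in 237, reversed in none and too close to call in 27; this pair was itself counted.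

If the pair is a new one of this class, the difference at B3LYP-D3(BJ)/def2-SVP serves as the estimate at ωB97M-V/def2-TZVP, to within 0.8 kcal/mol eight times out of ten; of the 264 ranked pairs the ranking survives in 237; the 0.4 kcal/mol of a difference compares with 0.6 kcal/mol for a reaction energy on its own: larger, though not double; what is measured is the change of level, not the error of either level.

For this pair the rule is off by 0.8 kcal/mol, a miss within the 0.8 kcal/mol that covers eight pairs in ten; and the oxazol-2-yl member keeps the lower reaction energy from B3LYP-D3(BJ)/def2-SVP to ωB97M-V/def2-TZVP.

How often such an estimate holds was counted on some computed cases of the class; for further cases it may hold less often.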